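The alkyne `c1cc([C:9]#[CH:3])co1` ends in C3, which carries one hydrogen, and its other triple-bonded carbon, C9, carries a furan ring. The borane `C[BH:1]C` has two methyl groups on B1 and the hydrogen H1 on the same atom. The two combine to `C[B:1](C)/[CH:3]=[CH:9]/c1ccoc1`, with B1 on C3 and the former H1 on C9. No bond of the furan ring changes in the drawing. C3-B1 forms, C9-H1 forms and B1-H1 breaks. The step drawn here, read from left to right, is a hydroboration of an alkyne by a free monomeric borane, boron and hydrogen adding to one side over four centres.

What should happen here? From the structures one would expect the empty orbital on boron to set the character of the step. The forecaster reasoned that the electron-poor boron would reach for the triple bond and slide toward C3. It expected positive charge to gather on C9, where the furan ring should help carry it. H1 would swing across to C9 only once the carbon-boron contact was substantial. The forecaster concluded that C3-B1 would change before C9-H1. It pictured one stage with a single transition state and no intermediate. The boron-hydrogen bond should still be largely intact at that transition state, which would make it an early one. The forecaster also guessed a figure for the barrier above the complex of the two partners.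

Now the calculation. The level is B3LYP-D3(BJ)/def2-SVP in the gas phase and the energies are given in electronic energy, unless something else is named; a barrier is counted from the complex of the two partners. The bond orders are of Wiberg's kind, in the IAO basis.

How far apart do C3 and B1 stand, and C9 and H1, near the start of the stretch in which the bonds change? 1% into the stretch of the path in which the bonds change, the electronic energy at B3LYP-D3(BJ)/def2-SVP in the gas phase stands at 2.7 kcal/mol above the complex of the two partners; C3-B1 is 2.31 Å long (bond order 0.18), C9-H1 is 2.48 Å long (0.00), B1-H1 is 1.21 Å long (0.95).

Where does the transition state lie? The transition state lies at 27% of the stretch of the path in which the bonds change. The blind forecast that the transition state would be early holds: judged by how far the bond changes have come at the transition state, 27% on average (under 40% early, over 60% late), the transition state is early; the per cent of the stretch says where it lies on the way, which is another measure.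

How high does it stand? The calculation finds a barrier of 6.8 kcal/mol in electronic energy above the complex of the two partners at ωB97M-V/def2-TZVP//B3LYP-D3(BJ)/def2-SVP in the gas phase. Beside that stands a barrier of 6.1 kcal/mol in electronic energy above the complex of the two partners at B3LYP-D3(BJ)/def2-SVP in the gas phase. The blind forecast of 8.0 kcal/mol for the barrier in electronic energy above the complex of the two partners at B3LYP-D3(BJ)/def2-SVP in the gas phase was 1.9 kcal/mol too high, which counts as a hit.

Do C3-B1 and C9-H1 change together or one after the other? The blind forecast that C3-B1 would change before C9-H1 along the path has the numbers leaning in its favour: they put C3-B1 ahead, though not by enough on every measure for a firm call. Each of the three drawn bonds can be placed on the stretch. C3-B1 is half changed at 27% of the stretch of the path in which the bonds change, C9-H1 is half changed at 38% of that stretch, and B1-H1 is half changed at 37% of that stretch. At the transition state, C9-H1 is less advanced than C3-B1, and at the transition state, B1-H1 is less advanced than C3-B1.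

What do C9-H1 and B1-H1 look like past the transition state? 51% into the stretch of the path in which the bonds change, the electronic energy at B3LYP-D3(BJ)/def2-SVP in the gas phase stands at 13.9 kcal/mol below the complex of the two partners; C3-B1 is 1.58 Å long (bond order 0.91), C9-H1 is 1.15 Å long (0.73), B1-H1 is 1.60 Å long (0.18). The point at 51% of that stretch is not the path's end: its energy stands 37.8 kcal/mol above the minimum at the product end of the path. The step has a -51.7 kcal/mol reaction energy in electronic energy between the minima at the two ends of the path at B3LYP-D3(BJ)/def2-SVP in the gas phase.

How many stages does the path run in? The blind forecast that the path would run in one stage holds: along the path the bonds change in one stage.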